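`c1coc([C:4]#[N+:8][N-:6][C:1]2=[C:7]([CH3:2])CCC2)c1`

In the reactant a furan ring sits on the nitrile carbon C4, which is triply bonded to N8. N8 carries the positive formal charge and its neighbour N6 the negative one. N6 is attached to the ring carbon C1, and C1 is doubly bonded to the ring carbon C7. C7 bears the methyl carbon C2, and H2 is one of the hydrogens of that methyl group. The reaction as drawn is `c1coc([C:4]#[N+:8][N-:6][C:1]2=[C:7]([CH3:2])CCC2)c1>>c1coc(/[CH:4]=[N:8]/[N:6]=[C:1]2/CCC[C:7]2=[CH2:2])c1`.

The step drawn here, read from left to right, is a [1,6] shift of hydrogen from a methyl group, cis to the dipole on the far carbon of the vinyl group, to the nitrile carbon of an N-vinyl nitrile imine, giving an azine. This shift is one of two rival steps of this nitrile imine, and this calculation does not show it to beat the other, ring closure to a 4H-pyrazole.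

Comparing the two sides of the drawing, H2-C2 breaks and H2-C4 forms. C2-C7 rises to a double bond, C7-C1 drops to a single bond, C1-N6 rises to a double bond, and N8-C4 goes from a triple to a double bond. What is open is the height of the saddle point on the way. How high is it, and which kind of energy is being quoted? From which starting point is the height counted?

For the energies below, unless the sentence names something else, read every energy as electronic energy at ωB97M-V/def2-TZVP on geometries from B3LYP-D3(BJ)/def2-SVP in the gas phase and every barrier as measured from the reactant at its lowest located minimum. This step faces a barrier that comes to 28.2 kcal/mol above the reactant at its lowest located minimum, in electronic energy at ωB97M-V/def2-TZVP//B3LYP-D3(BJ)/def2-SVP in the gas phase. The first correction brings a barrier that comes to 25.4 kcal/mol above the reactant at its lowest located minimum, in electronic energy with zero-point energy at ωB97M-V/def2-TZVP//B3LYP-D3(BJ)/def2-SVP in the gas phase. The next kind of energy on the way brings a barrier that comes to 24.6 kcal/mol above the reactant at its lowest located minimum, in enthalpy at ωB97M-V/def2-TZVP//B3LYP-D3(BJ)/def2-SVP in the gas phase. Then comes a barrier that comes to 27.1 kcal/mol above the reactant at its lowest located minimum, in free energy (harmonic, 1 atm) at ωB97M-V/def2-TZVP//B3LYP-D3(BJ)/def2-SVP in the gas phase.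

The treatment of low modes after Grimme places the entropy of each vibration between that of a harmonic oscillator and that of a free rotor, closer to the rotor the softer the vibration, and it leaves zero-point energy and enthalpy harmonic. That treatment yields a barrier that comes to 26.5 kcal/mol above the reactant at its lowest located minimum, in free energy (low modes after Grimme, 1 atm) at ωB97M-V/def2-TZVP//B3LYP-D3(BJ)/def2-SVP in the gas phase. A change of standard state leads to a barrier that comes to 27.1 kcal/mol above the reactant at its lowest located minimum, in free energy (harmonic, 1 M) at ωB97M-V/def2-TZVP//B3LYP-D3(BJ)/def2-SVP in the gas phase. With the treatment of low modes in place, the same change leads to a barrier that comes to 26.5 kcal/mol above the reactant at its lowest located minimum, in free energy (low modes after Grimme, 1 M) at ωB97M-V/def2-TZVP//B3LYP-D3(BJ)/def2-SVP in the gas phase.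

From where is the climb counted? The numbers so far share the zero named above. A second zero stands at the end of the path itself, and it brings a barrier that comes to 25.1 kcal/mol above the minimum at the reactant end of the path, in electronic energy at ωB97M-V/def2-TZVP//B3LYP-D3(BJ)/def2-SVP in the gas phase.

Where does the step lead? It ends at the azine `C=C1CCC/C1=N/N=C/c1ccco1`. The calculation has a reaction energy that comes to -23.2 kcal/mol between the minima at the two ends of the path, in electronic energy at B3LYP-D3(BJ)/def2-SVP in the gas phase. The step shows a reaction energy that comes to -29.3 kcal/mol between the minima at the two ends of the path, in electronic energy at ωB97M-V/def2-TZVP//B3LYP-D3(BJ)/def2-SVP in the gas phase.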